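`COC(=O)C[N+:3](=[CH2:4])[O-:8].C[CH:9]=[CH2:2]>>COC(=O)C[N:3]1[CH2:4][C@@H:9](C)[CH2:2][O:8]1`

`c1ccc([N+:3](=[CH2:4])[O-:8])cc1.C[CH:9]=[CH2:2]>>C[C@@H:9]1[CH2:4][N:3](c2ccccc2)[O:8][CH2:2]1`

Each of the two reactions drawn here, read from left to right, is a 1,3-dipolar cycloaddition of a nitrone to an alkene.

Same in both: the alkene is propene, with C9 carrying the methyl group and C2 as the terminal methylene. The nitrone core is shared too: C4 is a methylene carbon double-bonded to N3, N3 is formally positive, and O8 is a formally negative oxygen bonded to N3. Two bonds form in each reaction, C4-C9 and O8-C2. As drawn, neither reaction breaks a bond outright. C4-N3 drops to a single bond, and C9-C2 drops to a single bond. The formal charges on N3 and O8 are gone in the drawn products.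

One group differs, and it sits on N3. In the (methoxycarbonyl)methyl member, N3 carries a methylene bearing a methyl ester, with the carbonyl carbon one atom away from N3. In the phenyl member, N3 is bonded directly to a carbon of the phenyl ring. In both, the group is attached to an atom that forms no new bond, right next to C4 and O8, which each do. Each product is a saturated five-membered ring running N3, C4, C9, C2, O8 and back to N3, with the methyl on C9 and the varied group on N3.

Both levels use one set of geometries, optimised at B3LYP-D3(BJ)/def2-SVP; the numbers compared are electronic energies in the gas phase; no lower barrier is named where the two lie within 1.0 kcal/mol; the two barriers have the same kind of zero: the separated molecules.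

For the (methoxycarbonyl)methyl member the barrier at B3LYP-D3(BJ)/def2-SVP is 8.5 kcal/mol, for the phenyl member it is 5.4 kcal/mol; the gap is 3.1 kcal/mol, and the lower barrier is the phenyl member's.

At B3LYP-D3(BJ)/def2-TZVP, the (methoxycarbonyl)methyl member has a barrier of 13.3 kcal/mol and the phenyl member one of 9.9 kcal/mol; the phenyl member's is the lower by 3.4 kcal/mol.

Going from B3LYP-D3(BJ)/def2-SVP to B3LYP-D3(BJ)/def2-TZVP, the barrier of the (methoxycarbonyl)methyl member moves by +4.8 kcal/mol, that of the phenyl member by +4.5 kcal/mol: the gap (the phenyl member's barrier less the (methoxycarbonyl)methyl member's) goes from -3.1 kcal/mol to -3.4 kcal/mol and so moves by 0.3 kcal/mol.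

Among 436 counted pairs that 554 reactions of the class form, by size, the median move is 5.5 kcal/mol for a barrier and 0.5 kcal/mol for a gap, and eight gaps of ten move by 1.0 kcal/mol or less; taken over the 321 pairs whose gap is called at B3LYP-D3(BJ)/def2-SVP: the same order at B3LYP-D3(BJ)/def2-TZVP in 289, the other order in 2, too close to call in 30; the class's count takes in this pair too.

For a further pair of this class, the gap at B3LYP-D3(BJ)/def2-TZVP is usually found within 1.0 kcal/mol of the gap at B3LYP-D3(BJ)/def2-SVP; the barriers themselves move at least twice as far: 5.5 kcal/mol in the median against 0.5 kcal/mol; none of these numbers says how accurate either level is.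

Worked on this pair: a move of 0.3 kcal/mol, within the allowance of 1.0 kcal/mol; and the order stands: the lower barrier is the phenyl member's at B3LYP-D3(BJ)/def2-SVP and at B3LYP-D3(BJ)/def2-TZVP.

How often such an estimate holds was counted on some computed cases of the class; for further cases it may hold less often.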